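Structures before anything else. Here is the step as drawn: `C[C:11](/[CH:10]=[CH:3]\[CH:1]=[C:2](\c1cccnc1)[CH:8]=[CH2:9])=[CH2:7]>>C/[C:11]1=[CH:10]/[CH:3]=[CH:1]\[C:2](c2cccnc2)=[CH:8]/[CH2:9][CH2:7]1`. I read the chain from end to end. C7 and C9 are its two methylene ends, and they are the reacting atoms. C11, the neighbour of C7, carries a methyl group. C8, the neighbour of C9, carries one hydrogen. The pyridine ring sits on C2, the next atom along from C8.

Now the bonds. C9-C7 forms. C8-C2, C1-C3 and C10-C11 rise to double bonds. C9-C8, C2-C1, C3-C10 and C11-C7 drop to single bonds. The product carries an eight-membered carbon ring, with the methyl group and the pyridine ring as substituents.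

As drawn, from left to right, this step is an 8 pi electrocyclic ring closure of an octatetraene.

The barrier is counted from the lowest conformer of the tetraene; the reactant end of the computed path is a coiled form of the chain that lies above that conformer, so a height counted from that end is smaller and is not the barrier of the reaction.

I have one saddle point and several ways to quote its height. How high is it? What happens to the number when I change the kind of energy? What happens when I keep the geometries and change the level? I settle the convention now: unless something else is named, an energy here is an electronic energy at ωB97M-V/def2-TZVP on geometries from B3LYP-D3(BJ)/def2-SVP in the gas phase and a barrier is counted from the reactant at its lowest located minimum.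

I begin with the bare electronic energy, and the calculation has a barrier that comes to 13.6 kcal/mol above the reactant at its lowest located minimum, in electronic energy at ωB97M-V/def2-TZVP//B3LYP-D3(BJ)/def2-SVP in the gas phase. Zero-point energy comes in next, with a barrier that comes to 13.5 kcal/mol above the reactant at its lowest located minimum, in electronic energy with zero-point energy at ωB97M-V/def2-TZVP//B3LYP-D3(BJ)/def2-SVP in the gas phase. Then enthalpy, with a barrier that comes to 12.8 kcal/mol above the reactant at its lowest located minimum, in enthalpy at ωB97M-V/def2-TZVP//B3LYP-D3(BJ)/def2-SVP in the gas phase. Free energy is the next kind, and I write down a barrier that comes to 15.1 kcal/mol above the reactant at its lowest located minimum, in free energy (harmonic, 1 atm) at ωB97M-V/def2-TZVP//B3LYP-D3(BJ)/def2-SVP in the gas phase.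

The treatment of low modes after Grimme gives each vibration an entropy between that of a harmonic oscillator and that of a free rotor, the softer the vibration the closer to the rotor, while zero-point energy and enthalpy stay harmonic. That treatment gives me a barrier that comes to 14.5 kcal/mol above the reactant at its lowest located minimum, in free energy (low modes after Grimme, 1 atm) at ωB97M-V/def2-TZVP//B3LYP-D3(BJ)/def2-SVP in the gas phase.

The standard state is my last change of this sort. The harmonic form is a barrier that comes to 15.1 kcal/mol above the reactant at its lowest located minimum, in free energy (harmonic, 1 M) at ωB97M-V/def2-TZVP//B3LYP-D3(BJ)/def2-SVP in the gas phase. Its partner is a barrier that comes to 14.5 kcal/mol above the reactant at its lowest located minimum, in free energy (low modes after Grimme, 1 M) at ωB97M-V/def2-TZVP//B3LYP-D3(BJ)/def2-SVP in the gas phase.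

Now I hold the geometries and change the level. On the geometries optimised at B3LYP-D3(BJ)/def2-SVP, the saddle point's and those of the minima on both sides, the barrier in electronic energy above the reactant at its lowest located minimum in the gas phase comes to 10.2 kcal/mol at B3LYP-D3(BJ)/def2-SVP, 9.7 kcal/mol at B3LYP-D3(BJ)/6-31G(d), 9.2 kcal/mol at PBE0-D3(BJ)/def2-SVP, 11.9 kcal/mol at ωB97X-D/def2-SVP and 13.6 kcal/mol at ωB97M-V/def2-TZVP.

I take the shifts one at a time. I swap the basis set, and in electronic energy in the gas phase, the change from B3LYP-D3(BJ)/def2-SVP to B3LYP-D3(BJ)/6-31G(d)//B3LYP-D3(BJ)/def2-SVP moves the barrier, counted from the reactant at its lowest located minimum, by 0.5 kcal/mol: the two values count as about the same. Then I swap the functional, and in electronic energy in the gas phase, the change from B3LYP-D3(BJ)/def2-SVP to PBE0-D3(BJ)/def2-SVP//B3LYP-D3(BJ)/def2-SVP moves the barrier, counted from the reactant at its lowest located minimum, by 1.0 kcal/mol: the two values count as about the same. With one more swap of functional, in electronic energy in the gas phase, the change from B3LYP-D3(BJ)/def2-SVP to ωB97X-D/def2-SVP//B3LYP-D3(BJ)/def2-SVP raises the barrier, counted from the reactant at its lowest located minimum, by 1.7 kcal/mol.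

Where does the step lead? It shows a reaction energy that comes to -24.5 kcal/mol between the minima at the two ends of the path, in electronic energy at B3LYP-D3(BJ)/def2-SVP in the gas phase. It ends with a reaction energy that comes to -27.6 kcal/mol between the minima at the two ends of the path, in electronic energy at ωB97M-V/def2-TZVP//B3LYP-D3(BJ)/def2-SVP in the gas phase.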